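The nitrone `C=CC[N+:2](=[CH2:5])[O-:6]` carries an allyl group on N2, which bears the formal positive charge. N2 stands between the two reacting ends: C5, a methylene end with no substituent, and O6, which bears the formal negative charge. The alkene `C/[CH:1]=[CH:4]/C(F)(F)F` has two different ends: C1 bears a methyl group, C4 bears a trifluoromethyl group, and the two groups are trans across the double bond. Each new bond joins an end of the nitrone to an end of the alkene, and the product is a five-membered ring of N2, O6, C5 and the two alkene carbons.

One choice is the orientation of the alkene. With the methyl-bearing carbon at carbon, C5-C1 and O6-C4 form, as in `C=CC[N+:2](=[CH2:5])[O-:6].C/[CH:1]=[CH:4]/C(F)(F)F>>C=CC[N:2]1[CH2:5][C@@H:1](C)[C@H:4](C(F)(F)F)[O:6]1`. With the methyl-bearing carbon at oxygen, C5-C4 and O6-C1 form, as in `C=CC[N+:2](=[CH2:5])[O-:6].C/[CH:1]=[CH:4]/C(F)(F)F>>C=CC[N:2]1[CH2:5][C@H:4](C(F)(F)F)[C@@H:1](C)[O:6]1`. In all four paths C5-N2 drops to a single bond, and C1-C4 or its counterpart in the drawn alkene drops to a single bond as well. The other choice is the approach: each orientation has an exo and an endo path, and the reacting atoms of each transition state form a ring of five atoms.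

The forecaster reasoned that the trifluoromethyl group would make the alkene electron-poor. It reasoned that the vacant orbital of the alkene would be polarised toward C1 and, mistakenly, that the occupied orbital of the nitrone would be larger at C5 than at O6; in a nitrone that orbital is larger at the oxygen. On the forecaster's premise, the pairing of C5 with C1 and of O6 with C4 should be the electronically preferred one. The trifluoromethyl group should also be better accommodated at the oxygen end than next to C5. The forecaster reasoned that an endo approach would bring an alkene substituent under the allyl group at some cost in repulsion. Exo should then lie slightly below endo within each orientation. Both paths with the methyl-bearing carbon at carbon should have lower barriers than both paths with it at oxygen.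

The level is ωB97M-V/def2-TZVP//B3LYP-D3(BJ)/def2-SVP in the gas phase and the energies are given in electronic energy, unless something else is named; a barrier is counted from the separated molecules. The blind forecast that the barriers would rise in the order the exo methyl-bearing carbon at carbon path, the endo methyl-bearing carbon at carbon path, the exo methyl-bearing carbon at oxygen path and the endo methyl-bearing carbon at oxygen path does not hold: in rising order of the barrier in electronic energy above the separated molecules at ωB97M-V/def2-TZVP//B3LYP-D3(BJ)/def2-SVP in the gas phase: the exo methyl-bearing carbon at oxygen path, 7.4 kcal/mol; the endo methyl-bearing carbon at oxygen path, 11.9 kcal/mol, and the endo methyl-bearing carbon at carbon path, 12.1 kcal/mol, and the exo methyl-bearing carbon at carbon path, 12.8 kcal/mol, about the same.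

How far have the new bonds come at each transition state? Charges are IAO charges and bond orders are Wiberg bond orders in the IAO basis, at B3LYP-D3(BJ)/def2-SVP. The transition state is early in all four paths. For the pair C5-C1 and O6-C4, C5-C1 has covered 43% of the way to its product bond order at the transition state of the exo methyl-bearing carbon at carbon path, and O6-C4 has covered 34% of the way to its product bond order. The endo partner gives a second pair of values: C5-C1 has covered 43% of the way to its product bond order at the transition state of the endo methyl-bearing carbon at carbon path, and O6-C4 has covered 34% of the way to its product bond order. For the pair C5-C4 and O6-C1, C5-C4 has covered 38% of the way to its product bond order at the transition state of the exo methyl-bearing carbon at oxygen path, and O6-C1 has covered 38% of the way to its product bond order. At the transition state of the exo methyl-bearing carbon at oxygen path, O6-C1 and C5-C4 are about equally far along. The endo partner again has its own values: C5-C4 has covered 38% of the way to its product bond order at the transition state of the endo methyl-bearing carbon at oxygen path, and O6-C1 has covered 39% of the way to its product bond order. O6-C1 and C5-C4 are about equally far along at the transition state of the endo methyl-bearing carbon at oxygen path.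

Now the two paths with the methyl-bearing carbon at oxygen. The exo methyl-bearing carbon at oxygen path is favoured over the endo methyl-bearing carbon at oxygen path, of the paths computed. In numbers, the barrier in electronic energy above the separated molecules at ωB97M-V/def2-TZVP//B3LYP-D3(BJ)/def2-SVP in the gas phase of the exo methyl-bearing carbon at oxygen path lies 4.5 kcal/mol below that of the endo methyl-bearing carbon at oxygen path. Across the fork in orientation, the barrier in electronic energy above the separated molecules at ωB97M-V/def2-TZVP//B3LYP-D3(BJ)/def2-SVP in the gas phase of the endo methyl-bearing carbon at carbon path lies 4.7 kcal/mol above that of the exo methyl-bearing carbon at oxygen path. The fourth path completes the comparison: the barrier in electronic energy above the separated molecules at ωB97M-V/def2-TZVP//B3LYP-D3(BJ)/def2-SVP in the gas phase of the exo methyl-bearing carbon at carbon path lies 5.4 kcal/mol above that of the exo methyl-bearing carbon at oxygen path.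

The charges at the alkene ends set the two orientations side by side. With the methyl-bearing carbon at carbon, the exo path has -0.14 e on C1 at the transition state of the exo methyl-bearing carbon at carbon path and -0.15 e on C4. Its endo partner has -0.15 e on C1 at the transition state of the endo methyl-bearing carbon at carbon path and -0.16 e on C4. With the methyl-bearing carbon at oxygen, the exo path has -0.26 e on C4 at the transition state of the exo methyl-bearing carbon at oxygen path and -0.03 e on C1. Its endo partner has -0.26 e on C4 at the transition state of the endo methyl-bearing carbon at oxygen path and -0.03 e on C1. The oxygen end of the nitrone carries -0.41 e on O6 at the transition state of the exo methyl-bearing carbon at carbon path, and in the other orientation it carries -0.43 e on O6 at the transition state of the exo methyl-bearing carbon at oxygen path.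

For the four ring products, in rising order of the reaction energy in electronic energy between the separate, relaxed molecules of the two sides at ωB97M-V/def2-TZVP//B3LYP-D3(BJ)/def2-SVP in the gas phase: the exo methyl-bearing carbon at oxygen path, -38.6 kcal/mol; the endo methyl-bearing carbon at oxygen path, -36.1 kcal/mol, and the endo methyl-bearing carbon at carbon path, -35.5 kcal/mol, and the exo methyl-bearing carbon at carbon path, -35.5 kcal/mol, about the same. The level used for the geometries gives a 1.1 kcal/mol barrier in electronic energy above the separated molecules at B3LYP-D3(BJ)/def2-SVP in the gas phase on the exo methyl-bearing carbon at oxygen path and a 6.0 kcal/mol barrier in electronic energy above the separated molecules at B3LYP-D3(BJ)/def2-SVP in the gas phase on the endo methyl-bearing carbon at oxygen path. For the remaining two paths it gives a 6.2 kcal/mol barrier in electronic energy above the separated molecules at B3LYP-D3(BJ)/def2-SVP in the gas phase on the endo methyl-bearing carbon at carbon path and a 6.2 kcal/mol barrier in electronic energy above the separated molecules at B3LYP-D3(BJ)/def2-SVP in the gas phase on the exo methyl-bearing carbon at carbon path. The calculated paths are named endo and exo by the alkene's methyl group. The more usual naming goes by its trifluoromethyl group, and swaps the two words. So wherever the forecast reasons from that group, its exo is the path called endo in the results, and its endo the path called exo, and the verdicts on it should be read with that swap.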